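How does the azide group get from one ring carbon to another in this molecule?

Begin with the groups on the drawn structures: `CC(=O)O[C:3]1=[CH:6]CCC[C@@H:4]1[N:7]=[N+:9]=[N-:8]>>CC(=O)O[C:3]1=[CH:4]CCC[C@H:6]1[N:8]=[N+:9]=[N-:7]`. The ring is six-membered and carbocyclic. In the reactant, C3 carries the oxygen of the acetate ester group and is double-bonded to C6. The azide stands on C4, the other ring neighbour of C3, and is attached through N7; N9 is its central nitrogen and N8 its terminal one. C3 therefore lies between the two carbons that exchange the azide. In the product the azide stands on C6, attached through N8, and the ring double bond lies between C3 and C4.

Reading the two sides against each other, N8-C6 forms and N7-C4 breaks. C3-C6 drops to a single bond and C4-C3 rises to a double bond. As drawn, from left to right, this step is a [3,3]-sigmatropic shift of an allylic azide (Winstein rearrangement). The two sides of this step are mirror images of one molecule, which a drawing without stereo marks does not show: the step is degenerate.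

That leaves open questions. Do the two nitrogen ends exchange partners in a single movement, or does one bond go before the other appears? At the saddle point, how long are the two bonds, and which has come further? What happens to the charge at the ends of the new bond?

Take the distances. The calculation has 2.18 Å for N8-C6 and 2.14 Å for N7-C4 at the transition state. The breaking bond begins at an N7-C4 distance of 1.49 Å at the reactant end of the path, and the new bond ends with an N8-C6 distance of 1.49 Å at the product end of the path.

To measure progress, note that the charges are IAO charges and the bond orders are of Wiberg's kind, in the IAO basis, at B3LYP-D3(BJ)/def2-SVP. The optimised saddle point has N8-C6 with a bond order of 0.31 at the transition state and N7-C4 with a bond order of 0.33. N8-C6 has made 33% of its change in bond order, and N7-C4 has made 64% of its change in bond order. Along the path N8-C6 lags behind N7-C4. On average the two forming and breaking bonds stand at 48% of their change in bond order at the transition state, and the saddle point is central. Along the path the bonds change in one stage.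

Within the ring, the saddle point has C4-C3 with a bond order of 1.40 at the transition state and C3-C6 with a bond order of 1.41. Within the azide chain it has N9-N8 with a bond order of 1.91 and N7-N9 with a bond order of 1.89.

Now the ends of the new bond. The nitrogen end has a charge of -0.21 e on N8 at the reactant end of the path and then a charge of -0.32 e on N8 at the transition state. The carbon end has a charge of -0.17 e on C6 at the reactant end of the path and then a charge of -0.05 e on C6 at the transition state.

How high is the pass, and where does the step end? For the energies, barriers are counted from the minimum at the reactant end of the path; unless something else is named they are given in enthalpy, in the gas phase, at ωB97M-V/def2-TZVP//B3LYP-D3(BJ)/def2-SVP. The climb to this saddle point comes out as a 25.5 kcal/mol barrier in enthalpy above the minimum at the reactant end of the path at ωB97M-V/def2-TZVP//B3LYP-D3(BJ)/def2-SVP in the gas phase. For the step as a whole, the calculation has a -0.9 kcal/mol reaction energy in enthalpy between the minima at the two ends of the path at ωB97M-V/def2-TZVP//B3LYP-D3(BJ)/def2-SVP in the gas phase.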